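`[CH:5]#[N+:1][CH2-:7].N#CC[CH:4]=[CH2:2]>>N#CC[C@@H:4]1[CH2:7][N:1]=[CH:5][CH2:2]1`

`[CH:5]#[N+:1][CH2-:7].C[Si](C)(C)O[CH:4]=[CH2:2]>>C[Si](C)(C)O[C@H:4]1[CH2:7][N:1]=[CH:5][CH2:2]1`

Taken from left to right as drawn, each of the two reactions is a 1,3-dipolar cycloaddition of a nitrile ylide to an alkene.

One group separates the two reactions: the cyanomethyl member bears a cyanomethyl group on C4, and the trimethylsiloxy member bears a trimethylsiloxy group on C4. In the cyanomethyl member this group is attached through its methylene carbon and ends in a cyano group; in the trimethylsiloxy member it is attached through an oxygen atom, which also carries a silicon atom with three methyl groups. The left-hand side of each reaction holds two separate molecules: the nitrile ylide, in which N1 joins C5 and C7, and the alkene, in which C2 and C4 share a double bond. In the ylide, N1 has a formal positive charge and C7 a formal negative charge. The right-hand side of each reaction is one neutral molecule containing a five-membered ring. In both members, C5-C2 forms and C7-C4 forms, closing a ring of C2, C4, C7, N1 and C5. C2-C4 drops to a single bond. The triple bond of the ylide appears as a double bond on the right-hand side, and both formal charges are gone. The changed group sits directly on C4 on each side, an atom whose bonds change: an alkene carbon on the left, a ring carbon on the right.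

The four reaction energies are computed at B3LYP-D3(BJ)/def2-SVP for the gas phase; two reaction energies within 1.0 kcal/mol of each other are too close to call; otherwise the more negative one is named as the lower; both reaction energies are defined alike: the difference between the separate, relaxed molecules of the two sides, with the left-hand side subtracted; the four numbers rest on the structures optimised at B3LYP-D3(BJ)/def2-SVP, on which the harmonic frequencies are computed at the same level; the conditions behind a free energy are an ideal gas at 1 atm for each molecule, and 298.15 K; where two molecules become one, the free motion of two is traded for vibration in one, and the entropy so lost puts the reaction energy in free energy above the electronic one.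

For the reaction energy in electronic energy the calculation returns -71.3 kcal/mol for the cyanomethyl member and -68.3 kcal/mol for the trimethylsiloxy member: a difference of 3.0 kcal/mol, and the cyanomethyl member lies lower.

The cyanomethyl member's reaction energy in free energy amounts to -52.2 kcal/mol, the trimethylsiloxy member's to -47.6 kcal/mol; the two differ by 4.6 kcal/mol, with the cyanomethyl member the lower.

The difference, the trimethylsiloxy member's reaction energy less the cyanomethyl member's, is what a formal exchange would cost or give: the trimethylsiloxy member's reaction forwards together with the cyanomethyl member's backwards.

The cyanomethyl member's reaction energy shifts by +19.1 kcal/mol between electronic energy and free energy; the trimethylsiloxy member's shifts by +20.7 kcal/mol; the difference reads +3.0 kcal/mol in electronic energy and +4.6 kcal/mol in free energy and so changes by 1.6 kcal/mol.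

The count for this class covers 328 pairs built from 315 reactions: a reaction energy shifts by 19.5 kcal/mol in the median, a difference by 0.5 kcal/mol (sizes only); eight in ten differences change by 0.9 kcal/mol at most; a lower member can be named in electronic energy in 225 pairs: in free energy the same member is lower in 198, the other in none, and the call is too close in 27; this pair was itself counted for the class.

In the case of one more pair from this class, the difference in free energy can be put equal to the one in electronic energy, a rule that is off by 0.9 kcal/mol or less eight times out of ten; the lower member stays the lower in 198 of 225 pairs that can be ranked; one reaction energy alone shifts by 19.5 kcal/mol in the median, at least double the 0.5 kcal/mol of a difference; the 0.9 kcal/mol reflects how the differences scatter, not how accurate the harmonic treatment is.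

Carried over unchanged, this pair's difference would be off by 1.6 kcal/mol, outside the 0.9 kcal/mol allowed; in electronic energy as in free energy, the lower reaction energy belongs to the cyanomethyl member.

How often such an estimate holds was counted on some computed cases of the class; for further cases it may hold less often.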